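Which bonds change in the step `C[N-:8][N+:6]#[C:3]C(F)(F)F.[CH:4]#[CH:1]>>C[n:8]1[n:6][c:3](C(F)(F)F)[cH:4][cH:1]1`, and what barrier does the calculation give for it?

The trifluoromethyl group sits on C3 and a methyl group on N8, so both ends of the three-atom chain N8, N6, C3 bear a substituent, while N6 in the middle bears none. N8 carries the formal negative charge and N6 the formal positive charge. C3 is joined to N6 by a triple bond, and N6 is joined to N8 by a single bond as drawn. The partner is ethyne, in which C4 and C1 are joined by a triple bond and each bears one hydrogen and nothing else.

The step drawn here, read from left to right, is a 1,3-dipolar cycloaddition of a nitrile imine to an alkyne.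

Two bonds form. C3-C4 forms between the carbon end of the chain and one alkyne carbon, and N8-C1 forms between the nitrogen end of the chain and the other alkyne carbon. At the saddle point the reacting atoms N8, N6, C3, C4 and C1 form a ring of five atoms. C3-N6 and C4-C1 are triple bonds in the reactants and ring bonds in the product.

The product carries no formal charges and holds a new five-membered ring of two nitrogens and three carbons. In it N8 bears the methyl group and C1, C3 bears the trifluoromethyl group and C4, C4 and C1 each bear one hydrogen, and N6 bears no substituent.

Both barriers are electronic energies in the gas phase, counted from the separated molecules, on geometries from B3LYP-D3(BJ)/def2-SVP. -4.3 kcal/mol: by so much this step's barrier moves from B3LYP/def2-SVP, 7.5 kcal/mol, to B3LYP-D3(BJ)/def2-SVP, 3.2 kcal/mol. That move has a median of -5.8 kcal/mol in its class (103 steps computed alike) and runs from -7.5 kcal/mol to -4.8 kcal/mol in eight of ten: this step lies over the upper end of that span. For a next step of this class computed alike: add the class's median to the barrier at B3LYP/def2-SVP and allow for 1.7 kcal/mol: so near the sum came to the barrier at B3LYP-D3(BJ)/def2-SVP in eight of ten or more of these steps. For this step the sum is 1.7 kcal/mol and the barrier at B3LYP-D3(BJ)/def2-SVP 3.2 kcal/mol: 1.5 kcal/mol apart, within the allowance.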